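Notes to self, reading the drawing before any number: `CO[C:2]([CH:8]=[CH2:3])=[CH2:5].COC(=O)C[CH:1]=[O:6]>>COC(=O)C[C@H:1]1[CH2:3][CH:8]=[C:2](OC)[CH2:5][O:6]1`.

The methoxy group sits on C2. C2 carries the methylene end C5 by a double bond and is joined by a single bond to C8, and the double bond of C8 ends in the second methylene end, C3. On the other partner the reacting atoms are the aldehyde carbon C1 and its oxygen O6, and C1 carries a methylene group that bears the ester group.

As drawn, from left to right, this step is a hetero-Diels-Alder reaction of a diene with a heterodienophile.

The product drawing tells me what has to change. Two bonds form, C3-C1 and C5-O6, and they close a six-membered ring of C1, C3, C8, C2, C5 and O6. C8-C2 rises to a double bond, with the methoxy group still on C2. C3-C8 drops to a single bond, C2-C5 drops to a single bond, and C1-O6 drops to a single bond.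

At the saddle point the reacting atoms form a ring of six atoms, and the calculation's structure is exo. That saddle point and the minima on both sides were optimised at B3LYP-D3(BJ)/def2-SVP. Every other level below is a single point on those structures.

Open questions: how high is the barrier where the structures were found, what does each single point give, and how far does each lie from that starting number? And what happens to the energy of the whole step?

The level is B3LYP-D3(BJ)/def2-SVP in the gas phase, the energies are given in electronic energy and a barrier is counted from the separated molecules, unless something else is named.

For the climb, the calculation has a barrier that comes to 21.2 kcal/mol above the separated molecules, in electronic energy at B3LYP-D3(BJ)/def2-SVP in the gas phase. Across the whole step there is a reaction energy that comes to -29.0 kcal/mol between the separate, relaxed molecules of the two sides, in electronic energy at B3LYP-D3(BJ)/def2-SVP in the gas phase.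

Basis set next. The first single point yields a barrier that comes to 26.2 kcal/mol above the separated molecules, in electronic energy at B3LYP-D3(BJ)/def2-TZVP//B3LYP-D3(BJ)/def2-SVP in the gas phase. For the whole step it has a reaction energy that comes to -21.9 kcal/mol between the separate, relaxed molecules of the two sides, in electronic energy at B3LYP-D3(BJ)/def2-TZVP//B3LYP-D3(BJ)/def2-SVP in the gas phase. As a shift, in electronic energy in the gas phase, the change from B3LYP-D3(BJ)/def2-SVP to B3LYP-D3(BJ)/def2-TZVP//B3LYP-D3(BJ)/def2-SVP raises the barrier, counted from the separated molecules, by 5.0 kcal/mol.

Now three other functionals, one at a time, each with the basis set of that single point. The next entry in my notes is a barrier that comes to 23.1 kcal/mol above the separated molecules, in electronic energy at PBE0-D3(BJ)/def2-TZVP//B3LYP-D3(BJ)/def2-SVP in the gas phase. Beside it goes a reaction energy that comes to -32.2 kcal/mol between the separate, relaxed molecules of the two sides, in electronic energy at PBE0-D3(BJ)/def2-TZVP//B3LYP-D3(BJ)/def2-SVP in the gas phase. Written as a shift, in electronic energy in the gas phase, the change from B3LYP-D3(BJ)/def2-SVP to PBE0-D3(BJ)/def2-TZVP//B3LYP-D3(BJ)/def2-SVP raises the barrier, counted from the separated molecules, by 1.9 kcal/mol.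

Then comes a barrier that comes to 28.9 kcal/mol above the separated molecules, in electronic energy at M06-2X/def2-TZVP//B3LYP-D3(BJ)/def2-SVP in the gas phase. With it I note a reaction energy that comes to -29.7 kcal/mol between the separate, relaxed molecules of the two sides, in electronic energy at M06-2X/def2-TZVP//B3LYP-D3(BJ)/def2-SVP in the gas phase. Again as a shift, in electronic energy in the gas phase, the change from B3LYP-D3(BJ)/def2-SVP to M06-2X/def2-TZVP//B3LYP-D3(BJ)/def2-SVP raises the barrier, counted from the separated molecules, by 7.7 kcal/mol.

The remaining single point has a barrier that comes to 29.6 kcal/mol above the separated molecules, in electronic energy at ωB97X-D/def2-TZVP//B3LYP-D3(BJ)/def2-SVP in the gas phase. For the whole step, that leaves a reaction energy that comes to -27.9 kcal/mol between the separate, relaxed molecules of the two sides, in electronic energy at ωB97X-D/def2-TZVP//B3LYP-D3(BJ)/def2-SVP in the gas phase. And the shift for this one: in electronic energy in the gas phase, the change from B3LYP-D3(BJ)/def2-SVP to ωB97X-D/def2-TZVP//B3LYP-D3(BJ)/def2-SVP raises the barrier, counted from the separated molecules, by 8.4 kcal/mol.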